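`C[C@@H:9]1[CH2:4][C:3](CC#N)=[N:7]1`

The bonds to account for are C4-C9, C4-C3, N7-C9 and C3-N7, and the reaction that holds them is `C[C@@H:9]1[CH2:4][C:3](CC#N)=[N:7]1>>C/[CH:9]=[N:7]/[C:3](CC#N)=[CH2:4]`.

The step drawn here, read from left to right, is a four-electron ring opening of a 1-azetine.

What is the reactant? The reactant, `C[C@@H:9]1[CH2:4][C:3](CC#N)=[N:7]1`, is a ring of four atoms. Going round it from the carbon that bears the side chain, the labelled atoms run C3, C4, C9, N7 and back to C3. C3 and N7 share the double bond of the ring, and the remaining ring bonds are drawn single.

What is the product? The product, `[CH2:4]=[C:3](CC#N)/[N:7]=[CH:9]/C`, has no ring. It is an open chain in which N7 stands between C9 and C3. Its two double bonds are N7-C9 and C4-C3, joined through the single bond C3-N7.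

Which bonds change, and how? C4-C9 breaks, and it is the one bond lost outright. No new bond forms between atoms that were apart in the reactant. C4-C3 rises to a double bond. N7-C9 rises to a double bond. C3-N7 drops to a single bond. The same four atoms carry all of these changes, and no hydrogen moves from one atom to another.

What sits on the reacting atoms? The two ends of the breaking bond differ. C4 is a methylene carbon with two hydrogens and nothing else, and it stays a methylene carbon as the end of the chain in the product. C9 bears a methyl group and one hydrogen. It is a stereocentre as drawn in the reactant, and in the product it keeps the same methyl group and hydrogen but is a stereocentre no longer. C3 bears a cyanomethyl side chain, a methylene carbon joined to the cyano group, and that methylene carbon stands right next to C3. N7 carries no substituent on either side of the arrow. The side chain keeps all of its bonds as drawn.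

Energies are electronic, at B3LYP-D3(BJ)/def2-SVP in the gas phase, counted from the minimum at the reactant end of the path; how far a bond has come means the share made of its change in Wiberg bond order between the path's two ends. The step has a barrier of 32.1 kcal/mol and a reaction energy of -7.5 kcal/mol. The saddle point in numbers: C4-C9 2.11 Å (bond order 0.57).

44%: so far the breaking bond has come at the saddle point; over 284 steps of the class, computed alike, the median is 46%, and the middle eight tenths run from 44% to 50%: this step lies at the lower edge of that span, within a point of its end. Up to a reaction energy of -6.2 kcal/mol, their median, these steps make up the more downhill half, with saddle points at a median of 45%; the other half at 47%: in this class the bonds have come less far at the saddle points of the more downhill steps; this step is of the more downhill half. Its class beside two others computed alike, in the order of their median reaction energies; each gives that median and the median of how far the bonds have come at the saddle points: 1,461 steps of the kind a 1,3-dipolar cycloaddition of a nitrile oxide to an alkene: -34.6 kcal/mol, 26%; 68 steps of the kind a [2+2] cycloaddition of two ketenes to a cyclobutane-1,3-dione: -27.8 kcal/mol, 39%; this step's own class, 284 steps: -6.2 kcal/mol, 46%. In this step's class the bonds have come within 4 points of the class's median in eight of ten or more of the steps: so much to allow for on a next step of the class; less far the more downhill that next step is. At the more reliable ωB97M-V/def2-TZVP the median reaction energy for the 1,3-dipolar cycloaddition of a nitrile oxide to an alkene would be about -45 kcal/mol in place of -34.6 kcal/mol.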